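Question: for the cycloaddition `C/[CH:9]=[CH:2]/[CH:6]=[CH:5]/Cl.O=C(C(F)(F)F)[CH:7]=[CH2:4]>>C[C@@H:9]1[CH:2]=[CH:6][C@H:5](Cl)[C@H:7](C(=O)C(F)(F)F)[CH2:4]1`, how does the calculated barrier differ among the levels applied to one optimised saddle point?

Answer. At the saddle point the reacting atoms C9, C2, C6, C5, C7 and C4 form a ring of six atoms, in the endo shape, and the diene is s-cis. The diene is `C/[CH:9]=[CH:2]/[CH:6]=[CH:5]/Cl`, with a methyl group on C9 and a chlorine on C5. Its partner is `O=C(C(F)(F)F)[CH:7]=[CH2:4]`, in which C7 bears the trifluoroacetyl group and C4 is the methylene end. Two bonds form: C9-C4 is a new bond, and C5-C7 is a new bond. Within the diene, C9-C2 drops to a single bond and C6-C5 drops to a single bond, while C2-C6 rises to a double bond. In the partner, C4-C7 drops to a single bond. The product is the cyclohexene `C[C@@H]1C=C[C@H](Cl)[C@H](C(=O)C(F)(F)F)C1`.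

The saddle point and the minima on both sides were optimised at B3LYP-D3(BJ)/def2-SVP in the gas phase. Every other level is a single point on those structures. Two questions are open. What does going from the geometry's own level to each of the other levels do to the barrier? How high is the barrier at each of them?

A convention comes before any energy: energies are given in electronic energy at B3LYP-D3(BJ)/def2-SVP in the gas phase, unless something else is named, and a barrier is counted from the separated molecules.

The shifts are taken in turn, beginning with the level that keeps the name of the method and changes the basis set. In electronic energy in the gas phase, the change from B3LYP-D3(BJ)/def2-SVP to B3LYP-D3(BJ)/def2-TZVP//B3LYP-D3(BJ)/def2-SVP raises the barrier, counted from the separated molecules, by 4.7 kcal/mol. Next comes the level that differs in both parts of its name. In electronic energy in the gas phase, the change from B3LYP-D3(BJ)/def2-SVP to M06-2X/6-311+G(d,p)//B3LYP-D3(BJ)/def2-SVP raises the barrier, counted from the separated molecules, by 4.2 kcal/mol.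

The barriers themselves stand in the same order of levels. According to the calculation, with the saddle point and the minima on both sides kept as optimised at B3LYP-D3(BJ)/def2-SVP, the barrier in electronic energy above the separated molecules in the gas phase comes to 5.7 kcal/mol at B3LYP-D3(BJ)/def2-SVP, 10.5 kcal/mol at B3LYP-D3(BJ)/def2-TZVP and 9.9 kcal/mol at M06-2X/6-311+G(d,p).

The reaction energies form a separate set, again in that order. For the geometry's own level the computed value is a reaction energy of -44.3 kcal/mol in electronic energy between the separate, relaxed molecules of the two sides at B3LYP-D3(BJ)/def2-SVP in the gas phase. The second level yields a reaction energy of -35.5 kcal/mol in electronic energy between the separate, relaxed molecules of the two sides at B3LYP-D3(BJ)/def2-TZVP//B3LYP-D3(BJ)/def2-SVP in the gas phase. The third level has a reaction energy of -46.3 kcal/mol in electronic energy between the separate, relaxed molecules of the two sides at M06-2X/6-311+G(d,p)//B3LYP-D3(BJ)/def2-SVP in the gas phase.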